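`CO[C:4]1=[N:8][C@H:7](O[Si](C)(C)C)[CH2:9]1`

A methoxy group sits on C4 and a trimethylsilyloxy group on C7, and these two substituted carbons stand on either side of N8 in the reactant: `CO[C:4]1=[N:8][C@H:7](O[Si](C)(C)C)[CH2:9]1>>CO[C:4](/[N:8]=[CH:7]/O[Si](C)(C)C)=[CH2:9]`. As drawn, from left to right, this step is a four-electron ring opening of a 1-azetine. The ring of the reactant has four members, in the sequence C4, N8, C7, C9. C4 is joined to N8 by the one double bond of the ring, carries the methoxy group through its oxygen and bears no hydrogen. N8 has no substituent beyond its two ring neighbours. C7 is a saturated carbon bound to one hydrogen, the silyloxy oxygen, N8 and C9; the drawing gives it a defined configuration, and it is the one stereocentre of the molecule. C9 is a methylene group linking C7 and C4. The silicon stands outside the ring, bound to the oxygen on C7 and to three methyl groups. As drawn, every bond change lies among the four ring atoms, and the methoxy and trimethylsilyl groups stay attached as they are. One bond breaks and none forms: C9-C7 breaks, and the ring opens. C9-C4 rises to a double bond, so C9 is now a terminal methylene group on C4, which keeps its methoxy group. N8-C7 rises to a double bond and C4-N8 drops to a single bond, so N8 now links the two carbons through one single and one double bond. C7 bears its hydrogen and the silyloxy group, and the open-chain product is drawn with no stereocentre. Both barriers are electronic energies in the gas phase, counted from the reactant at its lowest located minimum, on geometries from B3LYP-D3(BJ)/def2-SVP. 23.2 kcal/mol at B3LYP-D3(BJ)/def2-SVP, 27.3 kcal/mol at ωB97M-V/def2-TZVP: this step's barrier moves by +4.1 kcal/mol between the two. The class's own record, 328 steps computed alike: a median move of +3.7 kcal/mol, eight of ten from +2.7 kcal/mol to +5.3 kcal/mol: this step lies inside that span. A next step of this class computed alike: its barrier at B3LYP-D3(BJ)/def2-SVP plus the class's median, give or take 1.6 kcal/mol, is what to expect at ωB97M-V/def2-TZVP: it held in eight of ten or more of these steps. On this step itself 23.2 kcal/mol with the median added gives 26.9 kcal/mol, 0.4 kcal/mol from the 27.3 kcal/mol at ωB97M-V/def2-TZVP: within that allowance.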